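`Cl[C:3]#[N+:8][O-:5].c1coc([CH:2]=[O:9])n1`

Chlorine sits on C3 of the nitrile oxide `Cl[C:3]#[N+:8][O-:5]`, in which C3 is triply bonded to N8, N8 bears a formal positive charge and the terminal O5 bears a formal negative charge. The partner `c1coc([CH:2]=[O:9])n1` is an aldehyde: C2 is doubly bonded to O9 and carries a hydrogen and an oxazole ring, attached at the ring carbon that lies between the ring oxygen and the ring nitrogen. The product side is `Cl[C:3]1=[N:8][O:5][C@H:2](c2ncco2)[O:9]1`. The step drawn here, read from left to right, is a 1,3-dipolar cycloaddition of a nitrile oxide to a carbonyl group. Two bonds form: C3-O9 joins the nitrile carbon to the carbonyl oxygen, and O5-C2 joins the oxide oxygen to the carbonyl carbon. O9-C2 drops to a single bond. C3-N8 is drawn as a double bond on the product side, and neither N8 nor O5 bears a formal charge there. The product holds a five-membered ring with the sequence C3, N8, O5, C2, O9. C2 is drawn as a stereocentre with one defined configuration, bearing a hydrogen, the oxazole ring and the two ring oxygens O5 and O9. Reaction energies are differences between the separate, relaxed molecules of the two sides; electronic energies in the gas phase are used throughout; the geometries come from B3LYP-D3(BJ)/def2-SVP and stay the same at both levels. From M06-2X/def2-TZVP to ωB97M-V/def2-TZVP this step's reaction energy goes from -42.9 kcal/mol to -45.7 kcal/mol, a shift of -2.8 kcal/mol. Over 73 counted steps of this class, the shift has a median of -2.1 kcal/mol, eight of ten from -2.7 kcal/mol to -1.2 kcal/mol; this step, one of those counted, lies under that span. As to a further step of the class, take 2.1 kcal/mol off the value at M06-2X/def2-TZVP, and the result estimates its reaction energy at ωB97M-V/def2-TZVP, allowing 0.9 kcal/mol, that span's farthest reach from its median; it is the shift's spread that the margin measures: how near either level comes to the true value is another matter. This step by the rule: -42.9 kcal/mol less 2.1 kcal/mol comes to -45.0 kcal/mol; the value computed at ωB97M-V/def2-TZVP is -45.7 kcal/mol, a gap of 0.7 kcal/mol, inside the margin; a step beyond the span's end nearer the median can still lie inside the margin, which is the span's longer side.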